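The bonds to be made in `[CH2:4]=[N+:7]=[N-:9].CO[C:8](C)=[CH2:3]>>CO[C@:8]1(C)[N:9]=[N:7][CH2:4][CH2:3]1` are C4-C3 and N9-C8, and no bond has to be broken outright. What gives way is bond order: C4-N7 drops to a single bond, and C3-C8 drops to a single bond. Each of these two then stands as a bond of the new ring.

Read atom by atom, the left-hand partner is diazomethane, a chain of three atoms. C4 is its methylene end, N7 is the middle atom with a formal plus charge, and N9 is the terminal nitrogen with a formal minus charge. The right-hand partner is an enol ether. C3 is its methylene end, and C8 carries a methoxy group and a methyl group, which stay on C8 throughout.

The drawing fixes how the ends pair up: methylene carbon C4 meets methylene carbon C3, and terminal N9 meets the substituted carbon C8. With C4 joined to C3 and N9 joined to C8, a ring of five atoms closes, running C3, C4, N7, N9, C8 and back to C3. The product is a pyrazoline. N7 and N9 are drawn with a double bond between them in both the reactant and the product, and the formal charges are gone from the product. No hydrogen moves: C4 and C3 each keep their two hydrogens and stand as methylene groups in the ring. C8 has four different neighbours in the product, namely the methoxy oxygen, the methyl carbon, N9 and C3, so it is a stereocentre, and the product is drawn as one enantiomer. At the saddle point of this step the reacting atoms form a ring of five atoms.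

No structure was relaxed in a solvent: each number there rests on single points at the gas-phase geometries and is set against the gas phase; energies are electronic, at B3LYP-D3(BJ)/def2-SVP, the barrier counted from the complex of the two partners; 0.5 kcal/mol or less counts as about the same. The calculation finds a barrier of 20.6 kcal/mol in the gas phase. Acetonitrile leaves the barrier unchanged to the tenth of a kcal/mol in the conductor-like model and lowers it by 0.6 kcal/mol in SMD: the first counts as about the same as in the gas phase. Toluene leaves the barrier unchanged to the tenth of a kcal/mol in the conductor-like model and lowers it by 0.7 kcal/mol in SMD: the first counts as about the same as in the gas phase. Between the two solvents in the conductor-like model the barrier does not differ to the tenth of a kcal/mol. Charges are IAO charges. The labelled atoms are C4, N7 and N9 of diazomethane and C3 and C8 of the enol ether; at them C4-C3 and N9-C8 form, and C4-N7 and C3-C8 drop to single bonds. At the transition state the labelled atoms bear 0.34 e less charge, signs aside, than at the reactant end of the path. In every 100 of the 7,221 steps computed alike whose labelled atoms bear over 0.10 e less charge, signs aside, at the transition state, acetonitrile in the conductor-like model lowers the barrier in 31, raises it in 32 and leaves it about the same in 37: this step belongs to the 37 with about the same barrier; in SMD acetonitrile lowers this step's barrier.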